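The forecaster saw the two drawn structures, the list of bonds that change, the level and the medium. What it could not see was any number from the calculation: no energy, no length, no orbital.

Partner A is `C[c:9]1[n:3][n:6][cH:1][n:5][n:8]1`, which bears C1, N3, N5, N6, N8 and C9, and partner B is `[CH2:10]=[C:7](C)S(C)(=O)=O`, which bears C7 and C10. Partner A is a six-membered ring of four nitrogens and two carbons, with a methyl on C9 and a hydrogen on C1. C1 and C9 sit across the ring from each other, linked by two nitrogen pairs, N3 with N6 and N5 with N8. Partner B is an alkene: C7 carries a methyl and a methylsulfonyl group, and C10 is a methylene end. Two bonds form, C9-C10 and C1-C7. Every atom of both partners stays in the product of this step. In the drawn product C1 and C9 are tied together by three two-atom bridges, one of them C7-C10 and the other two made of nitrogen.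

The forecaster reasoned that this pairing would be a poor electronic match. It reasoned that the ring would want an alkene ready to give up electrons. It thought that the sulfonyl group would pull electron density out of the double bond, and it expected only weak help from the methyl on C7. The forecaster expected the barrier to suffer for this mismatch. The forecaster expected the two new bonds to differ at the saddle point. It reasoned that the two groups on C7 would make that carbon hard to approach. It thought that C10 would be easy to approach, and it expected C9-C10 to be the shorter bond and C1-C7 the longer one. The forecaster judged from the barrier and the energy of bond formation that the transition state would be central.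

Now to the calculation. What follows is electronic energy at ωB97M-V/def2-TZVP on geometries from B3LYP-D3(BJ)/def2-SVP in the gas phase wherever nothing else is named, with each barrier counted from the complex of the two partners. How high is the climb? The barrier in electronic energy above the complex of the two partners in the gas phase, always with the saddle point and the minima on both sides as optimised at B3LYP-D3(BJ)/def2-SVP, comes to 19.1 kcal/mol at B3LYP-D3(BJ)/def2-SVP, 23.0 kcal/mol at B3LYP/6-31G(d), 18.9 kcal/mol at M06-2X/6-31G(d), 15.1 kcal/mol at PBE0-D3(BJ)/def2-SVP and 21.8 kcal/mol at ωB97M-V/def2-TZVP. The blind forecast of 22.0 kcal/mol for the barrier in electronic energy above the complex of the two partners at ωB97M-V/def2-TZVP//B3LYP-D3(BJ)/def2-SVP in the gas phase was 0.2 kcal/mol too high, which counts as a hit.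

The path has a single stage. Past the saddle point comes a reaction energy in electronic energy between the minima at the two ends of the path at ωB97M-V/def2-TZVP//B3LYP-D3(BJ)/def2-SVP in the gas phase that comes to -18.9 kcal/mol. The two new carbon-carbon bonds finish with C9-C10 at 1.56 Å at the product end of the path and C1-C7 at 1.56 Å.

Back at the saddle point, getting the partners into their new shapes has a price. The electronic distortion energy of partner B at B3LYP-D3(BJ)/def2-SVP in the gas phase, 15.8 kcal/mol, is smaller than that of partner A, 20.1 kcal/mol. Against that price stands an electronic interaction energy of -26.1 kcal/mol between the two distorted partners at the transition state at B3LYP-D3(BJ)/def2-SVP in the gas phase. The frontier orbitals give a further pair of figures. The gap from the HOMO of partner A to the LUMO of partner B at B3LYP-D3(BJ)/def2-SVP, 5.7 eV, is larger than the gap from the HOMO of partner B to the LUMO of partner A at B3LYP-D3(BJ)/def2-SVP, 4.6 eV.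

Now the two new bonds at the saddle point, one at a time. The optimised structure has C9-C10 at 2.13 Å at the transition state. The forecast of 2.15 Å for C9-C10 was 0.02 Å too long, which counts as a hit. Its companion shows C1-C7 at 2.16 Å. The forecast of 2.45 Å for C1-C7 was 0.29 Å too long.

Bond orders are Wiberg bond orders in the IAO basis and charges are IAO charges, at B3LYP-D3(BJ)/def2-SVP. Charge on the reacting carbons comes next, each at the start of the path and at the saddle point. 0.23 e on C9 at the reactant end of the path stands against 0.20 e on C9 at the transition state. 0.08 e on C1 at the reactant end of the path stands against 0.04 e on C1 at the transition state. -0.30 e on C10 at the reactant end of the path stands against -0.26 e on C10 at the transition state. -0.17 e on C7 at the reactant end of the path stands against -0.16 e on C7 at the transition state.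

How far have the bonds come by the saddle point? The two new bonds show a bond order of 0.38 for C9-C10 and a bond order of 0.36 for C1-C7. On the C9 side of the ring, the carbon-nitrogen bonds show a bond order of 1.21 for C9-N8 and a bond order of 1.20 for C9-N3. On the C1 side they show a bond order of 1.25 for N5-C1 and a bond order of 1.22 for N6-C1. The nitrogen pairs have a bond order of 1.59 for N8-N5 and a bond order of 1.62 for N3-N6. The alkene bond stands at a bond order of 1.47 for C10-C7. Along the path C9-C10 and C1-C7 change together. At the transition state, C9-C10 and C1-C7 are about equally far along. On average the two forming bonds stand at 39% of their change in bond order at the transition state, and the step has a synchronicity of 0.97 at the transition state. On the place of the transition state along the path, the blind forecast that the transition state would be central does not hold: the transition state is early.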